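`CC[N:2]=[N+:1]=[N-:4].N#CC[CH:7]=[CH2:6]`

An ethyl group sits on N2 of the azide and a cyanomethyl group on C7 of the alkene, in the step `CC[N:2]=[N+:1]=[N-:4].N#CC[CH:7]=[CH2:6]>>CC[N:2]1[N:1]=[N:4][CH2:6][C@H:7]1CC#N`. Read as drawn, the azide chain runs from N2 through the central N1, which bears a formal positive charge, to the terminal N4, which bears a formal negative charge and carries no substituent. On the alkene, C7 holds the one substituent, and its partner C6 is a bare methylene end. The drawing pairs each end of the azide with one end of the alkene: N2 with the substituted C7, and N4 with the unsubstituted C6. Two bonds form, N2-C7 and N4-C6, and they close a five-membered ring in `CC[N:2]1[N:1]=[N:4][CH2:6][C@H:7]1CC#N`, where the formal charges of the azide are gone. C7-C6 drops to a single bond, and so does N2-N1. The step drawn here, read from left to right, is a 1,3-dipolar cycloaddition of an azide to an alkene.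

The saddle point of this step and the minima on both sides were optimised at B3LYP-D3(BJ)/def2-SVP in the gas phase. At the saddle point the reacting atoms form a ring of five atoms. Energies at every other level are single points on those structures. What the drawing leaves open is numerical. How high does the barrier stand, and how far does that number differ from one level to another? For the discussion that follows, unless something else is named, barriers are counted from the separated molecules and given in electronic energy, in the gas phase, at B3LYP-D3(BJ)/def2-SVP.

The shifts come before the barriers themselves, one level at a time. For the level that opens the sequence, from B3LYP-D3(BJ)/def2-SVP to M06-2X/6-311+G(d,p)//B3LYP-D3(BJ)/def2-SVP the barrier, counted from the separated molecules, rises by 5.0 kcal/mol; both barriers are in electronic energy in the gas phase. With another functional on that same basis set, from B3LYP-D3(BJ)/def2-SVP to ωB97X-D/6-311+G(d,p)//B3LYP-D3(BJ)/def2-SVP the barrier, counted from the separated molecules, rises by 5.4 kcal/mol; both barriers are in electronic energy in the gas phase. With functional and basis set both changed, from B3LYP-D3(BJ)/def2-SVP to ωB97M-V/def2-TZVP//B3LYP-D3(BJ)/def2-SVP the barrier, counted from the separated molecules, rises by 6.2 kcal/mol; both barriers are in electronic energy in the gas phase.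

What, then, are the barriers themselves? The reference point is a barrier of 11.7 kcal/mol at B3LYP-D3(BJ)/def2-SVP in the gas phase, in electronic energy, above the separated molecules. The sequence continues with a barrier of 16.7 kcal/mol at M06-2X/6-311+G(d,p)//B3LYP-D3(BJ)/def2-SVP in the gas phase, in electronic energy, above the separated molecules. The next entry is a barrier of 17.1 kcal/mol at ωB97X-D/6-311+G(d,p)//B3LYP-D3(BJ)/def2-SVP in the gas phase, in electronic energy, above the separated molecules. The sequence closes with a barrier of 17.9 kcal/mol at ωB97M-V/def2-TZVP//B3LYP-D3(BJ)/def2-SVP in the gas phase, in electronic energy, above the separated molecules.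

The two sides of the drawn equation remain. How far apart do they lie at each level? The geometry's own level yields a reaction energy of -28.5 kcal/mol at B3LYP-D3(BJ)/def2-SVP in the gas phase, in electronic energy, between the separate, relaxed molecules of the two sides. The next entry in the same sequence is a reaction energy of -31.6 kcal/mol at M06-2X/6-311+G(d,p)//B3LYP-D3(BJ)/def2-SVP in the gas phase, in electronic energy, between the separate, relaxed molecules of the two sides. After it stands a reaction energy of -32.2 kcal/mol at ωB97X-D/6-311+G(d,p)//B3LYP-D3(BJ)/def2-SVP in the gas phase, in electronic energy, between the separate, relaxed molecules of the two sides. The sequence ends with a reaction energy of -31.0 kcal/mol at ωB97M-V/def2-TZVP//B3LYP-D3(BJ)/def2-SVP in the gas phase, in electronic energy, between the separate, relaxed molecules of the two sides.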